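`F[C:1]([CH:3]=[CH2:2])=[CH2:8].COC(=O)[C:7](Cl)=[CH2:6]`

Six atoms make up the ring in which the bonds change: C8, C1, C3 and C2 from the diene, and C6 and C7 from the alkene. Anyone planning a ring synthesis starts by drawing the two molecules side by side. The diene is `F[C:1]([CH:3]=[CH2:2])=[CH2:8]`, an open chain of four carbons running C8, C1, C3, C2, with a double bond between C8 and C1 and another between C3 and C2. C1 carries a fluorine atom, C3 carries a hydrogen, and the chain ends C8 and C2 are plain methylene groups. The alkene is `COC(=O)[C:7](Cl)=[CH2:6]`. Its C6 is a plain methylene end, and its C7 carries a chlorine atom and a methyl ester group, attached through the carbonyl carbon.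

The whole change is drawn as `F[C:1]([CH:3]=[CH2:2])=[CH2:8].COC(=O)[C:7](Cl)=[CH2:6]>>COC(=O)[C@:7]1(Cl)[CH2:8][C:1](F)=[CH:3][CH2:2][CH2:6]1`. Two new carbon-carbon bonds close the ring: C2-C6 forms and C8-C7 forms. Inside the old diene, C3-C1 rises to a double bond, while C2-C3 drops to a single bond and C1-C8 drops to a single bond. In the alkene, C6-C7 drops to a single bond. The transition state is exo, and the diene is s-cis in it.

The product, `COC(=O)[C@@:7]1(Cl)[CH2:6][CH2:2][CH:3]=[C:1](F)[CH2:8]1`, is a six-membered carbon ring with one double bond. Nothing leaves: every atom of both molecules ends up in it. The fluorine stays on C1, now an alkene carbon of the ring, with its double bond running to C3. C8 is now a ring methylene between C1 and C7, so one carbon separates the fluorine-bearing carbon from the carbon with chlorine and ester. C7 keeps the chlorine and the ester and is now a stereocentre with four different groups on it, drawn in one configuration. C2 and C6 are neighbouring ring methylenes that link C3 to C7.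

This reaction's class has a card, which rests on 39 reactions of our own computing; each is, as drawn, a Diels-Alder reaction, and has a path that joins its two ends; all of them are computed here along the path that puts the dienophile's carbonyl, cyano or nitro group exo (away from the diene's inner carbons) and places the carbon that bears it 1,3 to the diene's substituted carbon on the new ring, and pair a 2-substituted open-chain diene with a 1,1-disubstituted alkene. Energies are electronic energies at ωB97M-V/def2-TZVP//B3LYP-D3(BJ)/def2-SVP in the gas phase; a barrier counts from the separated molecules. On the card the middle eight tenths of the barriers run from 15.8 kcal/mol to 18.5 kcal/mol, around a median of 17.6 kcal/mol. As an estimate for a member left out, the median of the others has a mean absolute error of 1.0 kcal/mol; for 90% of the members it lies within two kcal/mol. For this reaction the estimate, the median of the other members, is 17.6 kcal/mol. Its calculated barrier is 19.1 kcal/mol. That lies over the upper end of the span of the card's middle eight tenths. The estimate came out 1.5 kcal/mol too low, a miss about as large as the card's mean error of 1.0 kcal/mol. At the saddle point, for C2-C6 eight of ten of the card's reactions have 1.99 Å to 2.11 Å, the card estimates 2.05 Å, and the calculation gives 2.05 Å; for C8-C7 eight of ten of the card's reactions have 2.45 Å to 2.64 Å, the card estimates 2.55 Å, and the calculation gives 2.52 Å. The saddle point is early, judged by how far the bond changes have come.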